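`[H]/[N:4]=[CH:2]\N.C=C(C)[CH2:8][NH2:9]`

C2-H8 and N4-H9 have to be made, and H8-C8 and H9-N9 have to be broken, in `[H]/[N:4]=[CH:2]\N.C=C(C)[CH2:8][NH2:9]>>[H]/[N:9]=[CH:8]/C(=C)C.N[CH2:2][NH2:4]`. The bonds that change in this step: a carbon-hydrogen bond forms, a hydrogen-nitrogen bond forms, a carbon-hydrogen bond breaks, a hydrogen-nitrogen bond breaks, a carbon-nitrogen single bond becomes a double bond and a carbon-nitrogen double bond becomes a single bond; the members of its class, steps that start from two molecules, drawn from a public data set and recomputed here, share this pattern. In the steps of one class the same bonds change and the same ones share an atom; the members have at most 9 non-hydrogen atoms. The partner that takes up hydrogen is formamidine. Its C2 bears one hydrogen and an amino group, and its N4, double-bonded to C2, bears one hydrogen. The partner that gives up hydrogen is methallylamine. Its C8 is a methylene carbon bearing H8 and a second hydrogen, and it is joined to N9 and to an alkene carbon that carries a methyl group and a terminal methylene. N9 is a primary amine nitrogen bearing H9 and a second hydrogen. H8 passes from C8 to C2, and H9 passes from N9 to N4. At the saddle point the reacting atoms form a ring of six atoms: C2, N4, H9, N9, C8 and H8. C8-N9 rises to a double bond and C2-N4 drops to a single bond. One product is an imine, in which C8 now bears one hydrogen and the alkene carbon, and N9 bears one hydrogen. The other is methanediamine, whose C2 bears two hydrogens and two nitrogens, the amino group and N4, now an amino nitrogen with two hydrogens. Barriers from the separated molecules, in electronic energy, in the gas phase, on geometries optimised at B3LYP-D3(BJ)/def2-SVP. +10.4 kcal/mol: by so much this step's barrier moves from B3LYP-D3(BJ)/def2-SVP, 36.5 kcal/mol, to ωB97M-V/def2-TZVP, 46.9 kcal/mol. Over 33 steps of the class, computed alike, that change has a median of +10.6 kcal/mol; its middle eight tenths run from +10.0 kcal/mol to +12.0 kcal/mol: this step lies inside that span. In eight of ten or more of these steps the class's median, added to the barrier at B3LYP-D3(BJ)/def2-SVP, gave the barrier at ωB97M-V/def2-TZVP to within 1.4 kcal/mol: on a next step of the class computed alike allow for that much. If nothing is added, this step's barrier at B3LYP-D3(BJ)/def2-SVP is 10.4 kcal/mol off the one at ωB97M-V/def2-TZVP; the sum with the median, 47.1 kcal/mol, is 0.2 kcal/mol off, within the allowance. The 33 steps counted include this step.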